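`O=c1o[cH:4][cH:5][cH:6][c:7]1C(F)(F)F.CN(C)C(=O)[C:9]#[CH:3]`

The bonds to settle are C7-C9 and C4-C3, both to be made, in `O=c1o[cH:4][cH:5][cH:6][c:7]1C(F)(F)F.CN(C)C(=O)[C:9]#[CH:3]>>CN(C)C(=O)[C:9]1=[CH:3][C@H:4]2OC(=O)[C@:7]1(C(F)(F)F)[CH:6]=[CH:5]2`. The step drawn here, read from left to right, is a Diels-Alder reaction of a 2-pyrone with an alkyne. No bond is drawn breaking. The ring molecule has six ring atoms: one oxygen, a carbonyl carbon next to that oxygen, and the four carbons C4, C5, C6 and C7. C4 is bonded to the ring oxygen and carries a hydrogen. C7 is bonded to the carbonyl carbon, carries the trifluoromethyl group and has no hydrogen. The other molecule is a terminal alkyne: C3 carries a hydrogen, and C9 carries the dimethylamide group through its carbonyl carbon. The pairing as drawn puts C9, with the dimethylamide group, on C7, with the trifluoromethyl group, and puts C3 on C4, the carbon bonded to the ring oxygen. C9-C3 is a triple bond in the alkyne and a double bond in the product. In the ring, drawn with alternating double bonds, C5-C4 and C7-C6 drop to single bonds, and C6-C5 rises to a double bond. The product is bicyclic, with C4 and C7 as its bridgeheads. Three bridges join them: C3 and C9 with their double bond, C5 and C6 with theirs, and the ring oxygen with the carbonyl carbon. C4 ends up bearing hydrogen, oxygen, C3 and C5. C7 bears the trifluoromethyl carbon, the carbonyl carbon, C6 and C9. As its zero a barrier has the separated molecules; the level is B3LYP-D3(BJ)/def2-SVP throughout, and the kind of energy is electronic; nothing was optimised in a solvent model: the gas-phase geometries are kept, and the energy in such a model is computed on them as they are. From the gas phase to a conductor-like polarizable continuum model of acetonitrile this step's barrier goes from 13.6 kcal/mol to 15.6 kcal/mol: the change of medium shifts the barrier by +2.0 kcal/mol. Taking the 389 counted steps of the class together, the median of the shifts is +1.3 kcal/mol, and +0.4 kcal/mol to +2.2 kcal/mol is the span of eight in ten; this step is one of the counted; it lies within that span. With a further step of the class in view, add 1.3 kcal/mol to the value in the gas phase, and the result estimates that step's barrier in the conductor-like model of acetonitrile; that estimate has a margin of 0.9 kcal/mol, the span's greatest distance from the median; the margin takes up the spread of the shift: how near a continuum model comes to a real solvent is another matter; the margin of this class is larger than half of its median shift (0.9 kcal/mol against 1.3 kcal/mol): in eight of ten counted steps the barrier shifts the same way, by +0.4 kcal/mol at one end and +2.2 kcal/mol at the other. With this step's own numbers the rule reads 13.6 kcal/mol plus 1.3 kcal/mol, or 14.9 kcal/mol; in the conductor-like model of acetonitrile the calculation finds 15.6 kcal/mol, and that leaves 0.7 kcal/mol, inside the margin; without the 1.3 kcal/mol of the rule the gap is 2.0 kcal/mol.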